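`C[C:7](C)=[N+:2]=[N-:1].c1ccc([C:8](c2ccccc2)=[S:5])cc1`

Bonds first: C7-S5, N1-C8, C7-N2 and S5-C8 are the ones to watch in `C[C:7](C)=[N+:2]=[N-:1].c1ccc([C:8](c2ccccc2)=[S:5])cc1>>C[C:7]1(C)[N:2]=[N:1][C:8](c2ccccc2)(c2ccccc2)[S:5]1`.

As drawn, from left to right, this step is a 1,3-dipolar cycloaddition of a diazo compound to a thiocarbonyl group. The other way round in which these two partners could join is not computed here, so this calculation says nothing on which way round is preferred.

On the left stands the diazo compound, `C[C:7](C)=[N+:2]=[N-:1]`. C7 carries two methyl groups and a double bond to N2, and N2 has a second double bond, to the end nitrogen N1. N2 bears the formal plus charge and N1 the formal minus charge. Its partner is a thioketone, `[S:5]=[C:8](c1ccccc1)c1ccccc1`, in which C8 carries two phenyl rings and a double bond to the sulfur S5.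

On the right stands one neutral molecule, `C[C:7]1(C)[N:2]=[N:1][C:8](c2ccccc2)(c2ccccc2)[S:5]1`, with no formal charges on any atom. Two molecules enter and one leaves, and every atom of both partners is found in it. It holds a five-membered ring built from C7, N2, N1, C8 and S5.

C7-S5 forms, which ties the carbon bearing the methyl groups to the sulfur. N1-C8 forms, which ties the end nitrogen to the carbon bearing the phenyl rings. C7-N2 drops to a single bond, and S5-C8 drops to a single bond. In the ring, N2 and N1 are joined by a double bond, and S5 has two single bonds, one to C7 and one to C8. C7 has its two methyl groups beside N2 and S5, and C8 has its two phenyl rings beside N1 and S5. Both of these ring carbons are free of hydrogen.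

Reaction energies are differences between the separate, relaxed molecules of the two sides; the energies are electronic, in the gas phase; one set of geometries, optimised at B3LYP-D3(BJ)/def2-SVP, serves both levels. This step's reaction energy is -27.1 kcal/mol at B3LYP-D3(BJ)/def2-SVP and -35.6 kcal/mol at ωB97M-V/def2-TZVP, a shift of -8.5 kcal/mol. Over 71 counted steps of this class, the median shift is -5.2 kcal/mol and eight of ten fall between -6.2 kcal/mol and -4.2 kcal/mol; this step is not among those counted; it lies under that span. As to a further step of the class, take 5.2 kcal/mol off its reaction energy at B3LYP-D3(BJ)/def2-SVP to estimate the one at ωB97M-V/def2-TZVP, with a margin of 1.0 kcal/mol, that span's farthest reach from its median; such a margin covers the move from one level to the other and says nothing of the error left at the second. On this step: -27.1 kcal/mol less 5.2 kcal/mol gives -32.3 kcal/mol; the value computed at ωB97M-V/def2-TZVP is -35.6 kcal/mol, 3.3 kcal/mol away, outside the margin.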